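`[c:5]1([NH:2][C:6]([C@@H:7]([c:4]2ccccc2)N(C)C(=O)c2c(cccc2)O)=[O:3])c(cccc1C)C`

On nitrogen N2 sit H2 and a benzene ring, attached through C5, with a methyl group on each ring carbon beside C5. On the carbonyl carbon C6 sit O3 and C7. C7 carries a hydrogen, a phenyl ring through C4 and a tertiary amide nitrogen. That nitrogen holds a methyl group and a benzoyl carbonyl, and the benzene ring of this benzoyl group has a hydroxyl group on the carbon beside the carbonyl attachment. `[c:5]1([NH:2][C:6]([C@@H:7]([c:4]2ccccc2)N(C)C(=O)c2c(cccc2)O)=[O:3])c(cccc1C)C` The moving part is the bond C6-N2, which joins the carbonyl carbon to the nitrogen. No bond forms or breaks: this is a turn about the carbon-nitrogen bond in an N-aryl amide. The side of O3 is held by C5 before the turn and by H2 after the turn. The origin of the geometries and energies is OrbMol v2 (a neural network potential).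

The forecaster read C6-N2 as a secondary amide bond with partial double-bond character, and took the turn as breaking the overlap between the nitrogen lone pair and the carbonyl. It judged the form before the turn to be the usual arrangement, with H2 pointing away from O3 and the aryl ring clear of the crowded alpha carbon. The methyl groups beside C5 held that ring roughly perpendicular to the amide plane, it reasoned, which left most of the resonance intact, while a weaker aryl donor and a heavily branched alpha carbon each trimmed the barrier a little from that of a simple amide. It also saw H2 reaching the neighbouring tertiary amide carbonyl before the turn, a contact lost on rotation that would raise both the barrier and the final energy, and it gave the salicyl hydroxyl, held on its own carbonyl, no part in the motion. After the turn, it judged, the dimethylaryl group pressed against the alpha carbon and its substituents, and the hydrogen bond was gone, which placed that form above the starting one. At the saddle point it pictured the axis stretched until it stood close to a single bond.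

Barriers start from the starting minimum, in gas-phase electronic energy. The calculation gives a climb of 16.3 kcal/mol to the saddle point and a return barrier of 14.6 kcal/mol. One initial conformer stands behind the barrier. Counted from the start, the final form is 1.7 kcal/mol higher. The forecast of 18.0 kcal/mol for the barrier came out 1.7 kcal/mol too high. On end minus start the forecaster named 4.5 kcal/mol, which is 2.8 kcal/mol too high. The potential imitates ωB97M-V in def2-TZVPD.

The geometry is followed through the labels of the drawing, with the carbonyl as the reference plane. C6-N2 passes from 1.36 Å through 1.44 Å at the saddle point to 1.37 Å. For the axis at the transition state the guess, 1.44 Å, equals what was computed. The torsion O3-C6-N2-H2 is about -175° before the turn, 72° at the saddle point and about -5° after the turn. At the transition state the dihedral angle O3-C6-N2-C5 comes to -53°; it is about -10° before the turn and about -160° after the turn. At the saddle point C5 and H2 straddle the carbonyl plane and lean toward O3. At the saddle point the angle sum at N2 comes to about 335°; it is 359° before the turn and 355° after the turn. Before the turn C6-O3 is 1.21 Å, at the saddle point 1.20 Å, after the turn 1.22 Å. Before the turn C6-C7 is 1.54 Å, at the transition state 1.52 Å, after the turn 1.53 Å. The group joined through C6-C7 turns as well. The torsion angle N2-C6-C7-C4 moves from about 55° before the turn to 55° at the saddle point and to about 95° after the turn. Only one of the two ways over the top was followed.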